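Bonds to account for in `[CH:4]#[N+:7][CH2-:6].COC[N:3]=[CH2:9]>>COC[N:3]1[CH2:6][N:7]=[CH:4][CH2:9]1`: C4-C9 and C6-N3 form, and C9-N3 drops to a single bond. As drawn, from left to right, this step is a 1,3-dipolar cycloaddition of a nitrile ylide to an imine. The ylide `[CH:4]#[N+:7][CH2-:6]` is a chain of three heavy atoms: C4 carries one hydrogen and a triple bond to N7, N7 holds the formal plus charge, and C6 is a methylene end with the formal minus charge. The imine `[CH2:9]=[N:3]COC` has its double bond between N3 and C9; C9 is a methylene end, and N3 carries a methoxymethyl group. The product `COC[N:3]1[CH2:9][CH:4]=[N:7][CH2:6]1` is a neutral ring of five atoms running N3, C6, N7, C4, C9. Its one double bond lies between N7 and C4, where the ylide had its triple bond. C6 is the ring methylene between the two nitrogens, and C9 is the ring methylene between C4 and N3. The energies are electronic, in the gas phase; a reaction energy is the difference between the separate, relaxed molecules of the two sides; the two levels differ in how the energy is computed, not in the structures: the geometries are those of B3LYP-D3(BJ)/def2-SVP. The reaction energy of this step is -65.2 kcal/mol at B3LYP-D3(BJ)/def2-SVP, -70.0 kcal/mol at ωB97M-V/def2-TZVP: a shift of -4.8 kcal/mol. For this class (45 counted steps), the same change of level shifts the reaction energy by -4.8 kcal/mol in the median, by -5.6 kcal/mol to -3.9 kcal/mol in eight of ten; among those counted, this step lies inside that span. For a further step of this class, the reaction energy at ωB97M-V/def2-TZVP is estimated as the one at B3LYP-D3(BJ)/def2-SVP less 4.8 kcal/mol; 0.9 kcal/mol is the margin, as far as that span reaches from the median; such a margin covers the move from one level to the other and says nothing of the error left at the second. Worked on this step, -65.2 kcal/mol less 4.8 kcal/mol makes -70.0 kcal/mol: the value at ωB97M-V/def2-TZVP, to the tenth.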